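Draw the two dienes side by side: `C[C:3]1=[CH:4][CH:6]=[CH:8]C1` and `COC(=O)[C:3]1=[CH:4][CH:6]=[CH:8]C1`. Both are five-membered rings, and each meets the same aldehyde, `C[CH:9]=[O:2]`. The only difference is the group on C3, a methyl in one and a methoxycarbonyl in the other. C3 is a diene end and gains a bond, so the change sits right on a reacting atom. Two bonds form: C8-C9 at one diene end and C3-O2 at the end with the group. C9-O2 drops to a single bond. C6-C4 rises to a double bond, while C8-C6 and C4-C3 drop to single bonds.

The forecaster reasoned that the carbonyl carbon would take electron density from the diene at C8. The forecaster expected C3 to carry positive character while O2 was still on its way in. A methyl group on C3 would support that charge and make the diene a better donor. The forecaster argued that a methoxycarbonyl group would do the opposite, drawing electron density out of the diene from the very carbon that had to tolerate the positive character. The ester would also lose its conjugation with the diene as the bond to oxygen formed. The forecaster expected the methyl member to have the lower barrier. The forecaster guessed a figure for the gap, reasoning that the aldehyde would be only a modest electrophile.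

The level is ωB97M-V/def2-TZVP//B3LYP-D3(BJ)/def2-SVP in the gas phase and the energies are given in electronic energy, unless something else is named; a barrier is counted from the separated molecules. The blind forecast that the methyl member would have the lower barrier holds: the barrier in electronic energy above the separated molecules at ωB97M-V/def2-TZVP//B3LYP-D3(BJ)/def2-SVP in the gas phase for the methoxycarbonyl member, 25.1 kcal/mol, is higher than that for the methyl member, 19.5 kcal/mol. On the size of the gap, the blind forecast of 3.0 kcal/mol for the gap by which the methyl member would lie below the other, both barriers taken in electronic energy above the separated molecules at ωB97M-V/def2-TZVP//B3LYP-D3(BJ)/def2-SVP in the gas phase, came out 2.6 kcal/mol too small. In the calculation, the barrier in electronic energy above the separated molecules at ωB97M-V/def2-TZVP//B3LYP-D3(BJ)/def2-SVP in the gas phase of the methoxycarbonyl member lies 5.6 kcal/mol above that of the methyl member.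

Now to the transition states. In each, the reacting atoms form a ring of six atoms and the arrangement is exo; the methoxycarbonyl member's is also s-trans. The group sits on C3, and the bond to ask about is C3-O2, set against C8-C9 at the other diene end. The bond orders are of Wiberg's kind, in the IAO basis and the charges are IAO charges, at B3LYP-D3(BJ)/def2-SVP. C8-C9 is further along than C3-O2 at the transition state of the methyl member, and at the transition state of the methoxycarbonyl member, C8-C9 is further along than C3-O2. The transition state is central in both members. The two members are about the same in the mean share of their change in bond order that the two forming bonds have made, the charge on C8, the charge on C9 and the synchronicity, all at the transition state.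

At the carbon that carries the group, the charge on C3 at the transition state of the methoxycarbonyl member, 0.09 e, is more negative than that at the transition state of the methyl member, 0.16 e. On the oxygen side of the same bond, the calculation has O2 with a charge of -0.50 e at the transition state of the methyl member and O2 with a charge of -0.48 e at the transition state of the methoxycarbonyl member.

At the product end of the step, the reaction energy in electronic energy between the separate, relaxed molecules of the two sides at ωB97M-V/def2-TZVP//B3LYP-D3(BJ)/def2-SVP in the gas phase for the methyl member, -13.0 kcal/mol, is lower than that for the methoxycarbonyl member, -6.1 kcal/mol. For a second look at the two barriers, the barrier in electronic energy above the separated molecules at B3LYP-D3(BJ)/def2-SVP in the gas phase for the methoxycarbonyl member, 22.1 kcal/mol, is higher than that for the methyl member, 16.2 kcal/mol.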